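`COc1cccc([C:4]#[N+:6][O-:9])c1.C[C:3]#[CH:7]`

Two bonds have to be made, C4-C7 and O9-C3, and no link between two atoms has to be broken: `COc1cccc([C:4]#[N+:6][O-:9])c1.C[C:3]#[CH:7]>>COc1cccc(-[c:4]2[n:6][o:9][c:3](C)[cH:7]2)c1`. On the left stand two molecules. In `COc1cccc([C:4]#[N+:6][O-:9])c1`, C4 carries the benzene ring with its methoxy group, a triple bond joins C4 to N6, and N6, with a positive formal charge, holds O9, with a negative one. In `[CH:7]#[C:3]C`, a triple bond joins C3 to C7; C3 carries the methyl group and C7 a hydrogen.

The product, `COc1cccc(-[c:4]2[cH:7][c:3](C)[o:9][n:6]2)c1`, has a five-membered ring with nitrogen and oxygen side by side. Read round it, the atoms run C4, N6, O9, C3, C7 and back to C4. The drawing therefore joins the carbon that bears the methyl group to oxygen, and the carbon that bears the hydrogen to C4. C4-N6 and C7-C3, both triple on the left, are both part of the ring on the right. As drawn, from left to right, this step is a 1,3-dipolar cycloaddition of a nitrile oxide to an alkyne.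

The drawings say what has to change; the calculation follows how it changes along the path. Here the level is B3LYP-D3(BJ)/def2-SVP in the gas phase, energies are told in electronic energy and a barrier is measured from the complex of the two partners, save where something else is named. The bond orders are of Wiberg's kind, in the IAO basis.

Where on that path does the transition state lie? The transition state is reached at 22% of the stretch of the path in which the bonds change. The four atoms to look at there are C4, C7, O9 and C3. At 22% of the stretch of the path in which the bonds change, the electronic energy at B3LYP-D3(BJ)/def2-SVP in the gas phase is 16.1 kcal/mol above the complex of the two partners, with C4-C7 at 2.21 Å (bond order 0.27), O9-C3 at 2.41 Å (0.17). The climb comes out as a 16.1 kcal/mol barrier in electronic energy above the complex of the two partners at B3LYP-D3(BJ)/def2-SVP in the gas phase. Beside it stands an 18.7 kcal/mol barrier in electronic energy above the complex of the two partners at ωB97M-V/def2-TZVP//B3LYP-D3(BJ)/def2-SVP in the gas phase.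

Is that transition state early or late? Early or late is judged here by the bond orders: on average the two forming bonds have come 19% of their way at the transition state (early under 40%, late over 60%), which makes it early; the place on the way, in per cent of the stretch, is a second measure.

C4 and O9 are the two ends of `COc1cccc([C:4]#[N+:6][O-:9])c1` that take part, and C7 and C3 are the two ends of `[CH:7]#[C:3]C`. Do C4-C7 and O9-C3 change together, or one after the other? Along the path O9-C3 lags behind C4-C7. C4-C7 has made half of its change by 42% of the stretch of the path in which the bonds change, and O9-C3 has made half of its change by 58% of that stretch. The path runs in one stage.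

The atoms to watch next are again C4 and C7, along with O9 and C3. At 50% of the stretch of the path in which the bonds change, the electronic energy at B3LYP-D3(BJ)/def2-SVP in the gas phase is 0.7 kcal/mol above the complex of the two partners, with C4-C7 at 1.83 Å (bond order 0.75), O9-C3 at 2.14 Å (0.48). The path goes on beyond the point at 50% of that stretch: the energy there is still 77.1 kcal/mol above the minimum at the product end of the path. The step as a whole comes out at a -76.4 kcal/mol reaction energy in electronic energy between the minima at the two ends of the path at B3LYP-D3(BJ)/def2-SVP in the gas phase.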